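Exam question: follow the step `Cl[C:2](=[CH2:11])/[CH:10]=[CH:3]\[CH:5]=[CH:7]/[CH2:4]c1ccccc1>>Cl/[C:2]([CH3:11])=[CH:10]/[CH:3]=[CH:5]\[CH:7]=[CH:4]\c1ccccc1` along its path, and state where its transition state lies and how high its barrier is.

H4-C11 has to form and H4-C4 has to break. H4 starts on C4, the carbon that also carries the phenyl ring, and it ends on C11, the methylene end of the chain. Between these two carbons lie C7, C5, C3, C10 and C2, and C2 carries the chlorine atom. Counting hydrogens makes the change plain: C4 holds two in the reactant and one in the product, and C11 holds two in the reactant and three in the product, where it is a methyl carbon. In the reactant the three double bonds of the chain are C2-C11, C3-C10 and C5-C7; in the product they are C2-C10, C3-C5 and C4-C7. The drawn structures therefore demand more than the move of H4: C4-C7, C5-C3 and C10-C2 each rise to a double bond, while C7-C5, C3-C10 and C2-C11 each drop to a single bond. C2 keeps its chlorine atom and C4 keeps its phenyl ring. Reactant and product are isomers.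

As drawn, from left to right, this step is a [1,7]-sigmatropic hydrogen shift.

The path runs in one stage. The atoms to watch along this path are H4, C4 and C11. What follows is electronic energy at B3LYP-D3(BJ)/def2-SVP in the gas phase wherever nothing else is named, with each barrier counted from the minimum at the reactant end of the path. For the bonds to H4, the bond orders are of Wiberg's kind, in the IAO basis and the charges are IAO charges.

Where does the transition state lie? The transition state lies at 68% of the stretch of the path in which the bonds change. How far have the bond changes come there? Judged by how far the bond changes have come, the transition state is central. What lengths and bond orders do H4-C11 and H4-C4 have at that point, and where does the energy stand? 68% into the stretch of the path in which the bonds change, the electronic energy at B3LYP-D3(BJ)/def2-SVP in the gas phase stands at 11.9 kcal/mol above the minimum at the reactant end of the path; H4-C11 is 1.42 Å long (bond order 0.40), H4-C4 is 1.32 Å long (0.49).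

How high is the barrier? The calculation gives an 11.9 kcal/mol barrier in electronic energy above the minimum at the reactant end of the path at B3LYP-D3(BJ)/def2-SVP in the gas phase. Beside it stands a 20.6 kcal/mol barrier in electronic energy above the minimum at the reactant end of the path at ωB97M-V/def2-TZVP//B3LYP-D3(BJ)/def2-SVP in the gas phase.

Then the atoms to look at are C11 and C4 once more. 98% into the stretch of the path in which the bonds change, the electronic energy at B3LYP-D3(BJ)/def2-SVP in the gas phase stands at 3.6 kcal/mol below the minimum at the reactant end of the path; H4-C11 is 1.11 Å long (bond order 0.88), H4-C4 is 1.94 Å long (0.05). The point at 98% of that stretch is not the path's end: its energy stands 5.0 kcal/mol above the minimum at the product end of the path. The step has a reaction energy of -8.6 kcal/mol in electronic energy between the minima at the two ends of the path at B3LYP-D3(BJ)/def2-SVP in the gas phase.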